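Notes to self: one fragmentation, two members. Start from the drawings. The hydrogen member, `O=[S@@:5]1[CH2:3][CH:7]=[CH:6][CH2:9][O:8]1`, is a six-membered ring running S5, C3, C7, C6, C9, O8, with a double bond between C7 and C6 and an exocyclic oxygen on S5. The fluoro member, `O=[S@:5]1[CH2:3][C:7](F)=[CH:6][CH2:9][O:8]1`, puts a fluorine on C7 where the other has a hydrogen, and that is the one change. C3 and C9 are both methylene carbons, C3 bound to S5 and C9 bound to O8. The step breaks C3-S5 and C9-O8, releases sulfur dioxide, `O=S=O`, and leaves a diene: `[CH2:3]=[CH:7][CH:6]=[CH2:9]` from the hydrogen member, `[CH2:9]=[CH:6][C:7](=[CH2:3])F` from the fluoro member. C3-C7, C6-C9 and S5-O8 rise to double bonds, and C7-C6 drops to a single bond. The fluorine sits on neither C3 nor C9, the two carbons whose bonds to the heteroatoms break. C7 is bonded to C3 and to C6, and C6 is bonded to C9, which puts the fluorine next to C3 and one atom on from C9.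

The forecaster pictured the C3-C7-C6 fragment taking on allylic character at the transition state, with a partial positive charge on it. The forecaster reasoned that a fluorine at the centre of that unit would pull electrons through the bonds and give back little through its lone pairs. It judged that the fluorine would weaken neither breaking bond directly in the reactant. The forecaster concluded that the hydrogen member would have the lower barrier and that the gap would be small.

Unless something else is named, an energy here is an electronic energy at ωB97M-V/def2-TZVP on geometries from B3LYP-D3(BJ)/def2-SVP in the gas phase, and a barrier is counted from the reactant at its lowest located minimum. Each member's transition state is the exo one; the endo paths are not compared here. On the ordering of the pair, the blind forecast that the hydrogen member would have the lower barrier does not hold: the barrier in electronic energy above the reactant at its lowest located minimum at ωB97M-V/def2-TZVP//B3LYP-D3(BJ)/def2-SVP in the gas phase for the fluoro member, 24.7 kcal/mol, is lower than that for the hydrogen member, 27.0 kcal/mol. The blind forecast of 1.5 kcal/mol for the gap by which the hydrogen member would lie below the other, both barriers taken in electronic energy above the reactant at its lowest located minimum at ωB97M-V/def2-TZVP//B3LYP-D3(BJ)/def2-SVP in the gas phase, came out 3.8 kcal/mol too large. Going from hydrogen to fluorine on C7, the barrier in electronic energy above the reactant at its lowest located minimum at ωB97M-V/def2-TZVP//B3LYP-D3(BJ)/def2-SVP in the gas phase of the fluoro member lies 2.3 kcal/mol below that of the hydrogen member.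

Now the transition states, taken bond by bond. Bond orders are Wiberg bond orders in the IAO basis, at B3LYP-D3(BJ)/def2-SVP. C3-S5 is the breaking bond beside the fluorine. How far has it come, set against C9-O8? At the transition state of the hydrogen member, C9-O8 and C3-S5 are about equally far along. Now bring in the fluoro member: the two members are about the same in the mean share of their change in bond order that the two breaking bonds have made, the share of its change in bond order that C3-S5 has made, the share of its change in bond order that C9-O8 has made and the synchronicity, all at the transition state. As for where along the path the saddle point sits, the transition state is central in both members.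

Then where the step ends: the reaction energy in electronic energy between the separate, relaxed molecules of the two sides at ωB97M-V/def2-TZVP//B3LYP-D3(BJ)/def2-SVP in the gas phase for the fluoro member, 7.6 kcal/mol, is lower than that for the hydrogen member, 8.8 kcal/mol. Back to the two barriers for one closing pair of numbers: the barrier in electronic energy above the reactant at its lowest located minimum at B3LYP-D3(BJ)/def2-SVP in the gas phase for the hydrogen member, 21.2 kcal/mol, is higher than that for the fluoro member, 19.4 kcal/mol.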